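In `N#CC[C:5]#[N+:1][S-:9].C[C:3](C)=[CH:2]CC#N>>C[C:3]1(C)[S:9][N:1]=[C:5](CC#N)[C@H:2]1CC#N`, two bonds have to be made, C5-C2 and S9-C3, and two others change: C5-N1 drops from a triple to a double bond and C2-C3 drops to a single bond. No bond breaks outright. The first reactant has its working end in the chain C5, N1, S9: C5 is triply bonded to N1, N1 is singly bonded to S9, and the drawing puts a positive formal charge on N1 and a negative one on S9. C5 carries a cyanomethyl group. The second reactant is a small open-chain nitrile with one carbon-carbon double bond, between C2 and C3. C3 carries two methyl groups and no hydrogen. C2 carries one hydrogen and a cyanomethyl group of its own. What is new in the product is a five-membered ring of three carbons, one nitrogen and one sulfur. The formal charges on N1 and S9 are gone, C3 is a saturated ring carbon bonded to sulfur, and C2 is a stereocentre as drawn.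

The numbers of 41 reactions of our own computing, each, as drawn, a 1,3-dipolar cycloaddition of a nitrile sulfide to an alkene, stand together on a card (a summary in numbers, counted over reactions of one class) of this reaction's class; without exception they pair a nitrile sulfide with a trisubstituted alkene; each holds 13 to 18 non-hydrogen atoms in all. Measured from the separated molecules, every barrier here is an electronic energy at ωB97M-V/def2-TZVP//B3LYP-D3(BJ)/def2-SVP in the gas phase. Half of the card's barriers lie under 9.8 kcal/mol, half over it; the middle eight tenths reach from 6.9 kcal/mol to 12.0 kcal/mol. Estimating each member by the median of all the others gives a mean absolute error of 1.8 kcal/mol, and 49% of the members come out within two kcal/mol. For this reaction the estimate, the median of the other members, is 9.8 kcal/mol. The barrier that the calculation finds for this reaction is 6.9 kcal/mol. The range of eight in ten of the card's barriers has this one at its lower edge, within 0.1 kcal/mol of that end. The estimate stands 2.9 kcal/mol too high, which is larger than the 1.8 kcal/mol that the card errs by on the mean. At the saddle point, the card has C5-C2 between 2.19 Å and 2.26 Å in eight of ten reactions and estimates 2.21 Å; calculated: 2.26 Å; the card has S9-C3 between 2.79 Å and 3.00 Å in eight of ten reactions and estimates 2.87 Å; calculated: 2.82 Å.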